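`[CH2:2]=[CH:4][CH:9]=[O:6].CCO[CH:1]=[CH2:8]>>CCO[C@H:1]1[CH2:2][CH:4]=[CH:9][O:6][CH2:8]1`

`FC(F)(F)[C:9]([CH:4]=[CH2:2])=[O:6].CCO[CH:1]=[CH2:8]>>CCO[C@H:1]1[CH2:2][CH:4]=[C:9](C(F)(F)F)[O:6][CH2:8]1`

As drawn, from left to right, either reaction is a hetero-Diels-Alder reaction of a heterodiene with an alkene.

The trifluoroacetyl member differs from the formyl member at one place: the hydrogen on C9 of the formyl member is a trifluoromethyl group in the trifluoroacetyl member. In the formyl member the heterodiene is propenal, a four-atom chain C2, C4, C9, O6 with a methylene end at C2 and an aldehyde carbon at C9. In the trifluoroacetyl member the same chain is an enone, with C9 as a ketone carbon. The alkene in both is ethyl vinyl ether, whose C1 carries the ethoxy group and whose C8 is a methylene end. In both reactions two bonds form, C2-C1 and O6-C8, and no bond breaks as drawn. C2-C4, C9-O6 and C1-C8 each drop to a single bond, and C4-C9 rises to a double bond. The trifluoromethyl group stands on C9, an atom that forms no new bond; its neighbour O6 is the end of the new bond to C8. Each product is a dihydropyran, a six-membered ring of O6, C8, C1, C2, C4 and C9, with the ethoxy group on C1. In the formyl member's product C9 bears hydrogen, and in the trifluoroacetyl member's product it bears the trifluoromethyl group.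

Both media use one set of geometries, optimised in the gas phase; the numbers compared are electronic energies at B3LYP-D3(BJ)/def2-SVP; the zero of both barriers is the separated molecules; no lower barrier is named where the two lie within 1.0 kcal/mol.

In the gas phase one finds a barrier of 26.3 kcal/mol for the formyl member and of 20.4 kcal/mol for the trifluoroacetyl member, a gap of 5.9 kcal/mol with the trifluoroacetyl member as the lower.

The formyl member's barrier stands at 28.2 kcal/mol and the trifluoroacetyl member's at 21.0 kcal/mol in a conductor-like polarizable continuum model of acetonitrile; the trifluoroacetyl member's is the lower by 7.2 kcal/mol.

The barriers move by +1.9 kcal/mol for the formyl member and by +0.6 kcal/mol for the trifluoroacetyl member between the gas phase and the conductor-like model of acetonitrile; the gap, the trifluoroacetyl member's barrier less the formyl member's, goes from -5.9 kcal/mol to -7.2 kcal/mol: a move of 1.3 kcal/mol.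

For the 110 pairs counted in this class, which 138 reactions make up, a single barrier moves by a median of 1.0 kcal/mol, the gap of a pair by a median of 0.5 kcal/mol, signs left aside; eight of ten gaps stay within 1.3 kcal/mol; among the 65 pairs with a called gap in the gas phase the order is the same in the conductor-like model of acetonitrile for 63, the other way round for none and too close to call for 2; the count takes in this pair too.

Turning to a further pair of the class, the gap in the conductor-like model of acetonitrile is estimated as the gap in the gas phase, plus or minus 1.3 kcal/mol in eight cases of ten; a barrier by itself moves by 1.0 kcal/mol in the median, at least twice as far as a gap (0.5 kcal/mol); the 1.3 kcal/mol comes from the spread of the gaps' moves and says nothing of the error of the continuum model.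

Worked on this pair: a move of 1.3 kcal/mol, within the allowance of 1.3 kcal/mol; the pair's order holds: the trifluoroacetyl member has the lower barrier in the gas phase and in the conductor-like model of acetonitrile.

How often such an estimate holds was counted on some computed cases of the class; for further cases it may hold less often.

The members are compared by their exo transition states, and the endo ones are left out. The gas-phase barriers are better taken from ωB97M-V/def2-TZVP, which on the same geometries gives 33.8 kcal/mol for the formyl member and 28.4 kcal/mol for the trifluoroacetyl member.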